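`Fc1c(F)c(F)c(-c2ccc[c:4]([N+:9]#[C-:3])c2)c(F)c1F`

On C4, a ring carbon of `Fc1c(F)c(F)c(-c2ccc[c:4]([N+:9]#[C-:3])c2)c(F)c1F`, sits the isocyano group: C4 is bonded to N9, N9 is joined by a triple bond to C3, and C3 stands at the open end of the group. As drawn, N9 carries a formal positive charge and C3 a formal negative charge, and the molecule as a whole is neutral. Both ring neighbours of C4 bear hydrogen. The pentafluorophenyl group stands meta to C4 on the same ring, attached through a single carbon-carbon bond. Each of the two rings has six carbon atoms. In the pentafluorophenyl group, every ring carbon apart from the one that carries the link between the rings bears a fluorine atom. The step as drawn is `Fc1c(F)c(F)c(-c2ccc[c:4]([N+:9]#[C-:3])c2)c(F)c1F>>Fc1c(F)c(F)c(-c2ccc[c:4]([C:3]#[N:9])c2)c(F)c1F`. The step drawn here, read from left to right, is a rearrangement of an isocyanide to a nitrile. Two bonds change, and both of them are at C4. C4-N9 breaks and C4-C3 forms in the same step. C3 and N9 stay bonded to each other, and the bond between them is drawn as a triple bond on both sides of the arrow. The link between the rings and the carbon-fluorine bonds are drawn alike on both sides. In `[N:9]#[C:3][c:4]1cccc(-c2c(F)c(F)c(F)c(F)c2F)c1`, the new bond is C4-C3: C3 now bears C4 and N9, and N9 stands at the open end of the cyano group. Both C3 and N9 are drawn here as neutral atoms. Gas phase, electronic energies, barriers from the reactant at its lowest located minimum; the geometries come from B3LYP-D3(BJ)/def2-SVP. Between B3LYP-D3(BJ)/def2-SVP and B3LYP-D3(BJ)/def2-TZVP this step's barrier moves by -2.8 kcal/mol: from 42.3 kcal/mol to 39.5 kcal/mol. The class's own record, 192 steps computed alike: a median move of -2.8 kcal/mol, eight of ten from -3.4 kcal/mol to -2.5 kcal/mol: this step lies inside that span. What to allow for on a next step of this class computed alike: 0.6 kcal/mol around the barrier at B3LYP-D3(BJ)/def2-SVP with the class's median added, as in eight of ten or more of these steps. On this step itself 42.3 kcal/mol with the median added gives 39.5 kcal/mol, 0.0 kcal/mol from the 39.5 kcal/mol at B3LYP-D3(BJ)/def2-TZVP: within that allowance.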